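`CS(=O)(=O)[C:2]([CH:1]=[CH2:9])=[CH2:3].c1coc([CH:8]=[O:7])n1`

Two bonds have to be made in this step, C3-C8 and C9-O7, and you can read both off the reaction as drawn: `CS(=O)(=O)[C:2]([CH:1]=[CH2:9])=[CH2:3].c1coc([CH:8]=[O:7])n1>>CS(=O)(=O)[C:2]1=[CH:1][CH2:9][O:7][C@@H:8](c2ncco2)[CH2:3]1`. What has to be broken? No bond comes apart entirely, but C8-O7 drops to a single bond, C3-C2 drops to a single bond and C1-C9 drops to a single bond, while C2-C1 rises to a double bond. Follow the atoms round and you see the product: C3, C2, C1, C9, O7 and C8 make a ring of six atoms, with the sulfonyl group on C2 and the oxazole ring on C8. The step drawn here, read from left to right, is a hetero-Diels-Alder reaction of a diene with a heterodienophile. At the saddle point the reacting atoms form a ring of six atoms, and the shape is exo.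

That saddle point and the minima on both sides were optimised at B3LYP-D3(BJ)/def2-SVP. Every other level you meet today is a single point on those structures. Two questions are open. How high is the barrier at each level? And how far does the number differ from one level to the next?

One convention for all that comes: energies are given in electronic energy at B3LYP-D3(BJ)/def2-SVP in the gas phase and a barrier is counted from the separated molecules, unless something else is named.

Start with the level that found the structures. The calculation gives you a barrier of 17.7 kcal/mol above the separated molecules, in electronic energy at B3LYP-D3(BJ)/def2-SVP in the gas phase. Between the two sides of the step you have a reaction energy of -31.2 kcal/mol between the separate, relaxed molecules of the two sides, in electronic energy at B3LYP-D3(BJ)/def2-SVP in the gas phase.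

Now keep the structures and take another level. What about B3LYP/6-31G(d)? You get a barrier of 25.1 kcal/mol above the separated molecules, in electronic energy at B3LYP/6-31G(d)//B3LYP-D3(BJ)/def2-SVP in the gas phase. The two sides are separated by a reaction energy of -23.4 kcal/mol between the separate, relaxed molecules of the two sides, in electronic energy at B3LYP/6-31G(d)//B3LYP-D3(BJ)/def2-SVP in the gas phase. Set against B3LYP-D3(BJ)/def2-SVP, B3LYP/6-31G(d)//B3LYP-D3(BJ)/def2-SVP raises the barrier, counted from the separated molecules, by 7.4 kcal/mol; both barriers are in electronic energy in the gas phase.

Next comes a different functional, taken with two basis sets, and we begin with the basis set you have already met. Here the saddle point stands at a barrier of 21.9 kcal/mol above the separated molecules, in electronic energy at ωB97X-D/def2-SVP//B3LYP-D3(BJ)/def2-SVP in the gas phase. For the two sides you find a reaction energy of -38.0 kcal/mol between the separate, relaxed molecules of the two sides, in electronic energy at ωB97X-D/def2-SVP//B3LYP-D3(BJ)/def2-SVP in the gas phase. Set against B3LYP-D3(BJ)/def2-SVP, ωB97X-D/def2-SVP//B3LYP-D3(BJ)/def2-SVP raises the barrier, counted from the separated molecules, by 4.2 kcal/mol; both barriers are in electronic energy in the gas phase.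

And with the other basis set? The calculation now has a barrier of 23.5 kcal/mol above the separated molecules, in electronic energy at ωB97X-D/6-311+G(d,p)//B3LYP-D3(BJ)/def2-SVP in the gas phase. The two sides come with a reaction energy of -32.7 kcal/mol between the separate, relaxed molecules of the two sides, in electronic energy at ωB97X-D/6-311+G(d,p)//B3LYP-D3(BJ)/def2-SVP in the gas phase. Set against B3LYP-D3(BJ)/def2-SVP, ωB97X-D/6-311+G(d,p)//B3LYP-D3(BJ)/def2-SVP raises the barrier, counted from the separated molecules, by 5.8 kcal/mol; both barriers are in electronic energy in the gas phase.

One level remains, M06-2X/6-311+G(d,p). It puts the saddle point at a barrier of 21.8 kcal/mol above the separated molecules, in electronic energy at M06-2X/6-311+G(d,p)//B3LYP-D3(BJ)/def2-SVP in the gas phase. Its figure for the two sides is a reaction energy of -34.3 kcal/mol between the separate, relaxed molecules of the two sides, in electronic energy at M06-2X/6-311+G(d,p)//B3LYP-D3(BJ)/def2-SVP in the gas phase. Set against B3LYP-D3(BJ)/def2-SVP, M06-2X/6-311+G(d,p)//B3LYP-D3(BJ)/def2-SVP raises the barrier, counted from the separated molecules, by 4.1 kcal/mol; both barriers are in electronic energy in the gas phase.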